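In `CC[CH:3]=[C:7]=O.CC(C)(C)[CH:1]=[C:8]=O>>CC[C@H:3]1[C:7](=O)[C@H:1](C(C)(C)C)[C:8]1=O`, an ethyl group sits on C3 and a tert-butyl group on C1, and each of these two carbons also carries one hydrogen. Next to them stand C7 and C8, the central carbons of the two ketenes: C7 is doubly bonded to C3 and to an oxygen, C8 to C1 and to an oxygen.

The step drawn here, read from left to right, is a [2+2] cycloaddition of two ketenes to a cyclobutane-1,3-dione.

What stands on each side? On the left are two separate molecules, the ketene with the ethyl group, `CCC=C=O`, and the ketene with the tert-butyl group, `CC(C)(C)C=C=O`. On the right is one molecule, `CC[C@H]1C(=O)[C@H](C(C)(C)C)C1=O`, whose four-membered ring is made of carbon alone and has two ketone groups in it.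

Which bonds are new? C3-C8 forms, and C7-C1 forms. Each of them joins a carbon of one ketene to a carbon of the other.

Which bonds are gone? Between the labelled atoms, none is gone altogether: C3-C7 drops to a single bond, and C1-C8 drops to a single bond.

What is different at the reacting atoms on the right? C7 and C8 each stand between C3 and C1, and C3 and C1 are both drawn as stereocentres.

Throughout this class two molecules become one; each reaction energy is the difference between the separate, relaxed molecules of the two sides: what the product side has, less what the reactant side has; geometries, harmonic frequencies and energies are all computed at B3LYP-D3(BJ)/def2-SVP in the gas phase; 298.15 K, every species an ideal gas at 1 atm. This step's reaction energy: -32.1 kcal/mol in electronic energy, -14.9 kcal/mol in free energy; the correction is +17.2 kcal/mol. Two molecules end as one, so free motion has turned into vibration: the entropy term alone comes to +14.4 kcal/mol; zero-point energy and thermal enthalpy make up the other +2.8 kcal/mol of the correction. Across all classes, over 22,021 computed steps in which two molecules become one (none larger than 28 non-hydrogen atoms), the middle one of the corrections is +18.1 kcal/mol; four in five stay between +16.1 kcal/mol and +19.7 kcal/mol; so a step of no known class is estimated by its electronic reaction energy plus 18.1 kcal/mol, with 2.0 kcal/mol as the margin. The margin is too narrow for some kinds of joining, though, whose correction is only about 15 kcal/mol. Within the class, over 52 counted steps, the correction has its median at +16.6 kcal/mol; +15.8 kcal/mol to +17.3 kcal/mol holds four of five; this step's own correction lies inside that range. On a further step of the class the estimate of the reaction energy in free energy is its electronic reaction energy plus 16.6 kcal/mol, give or take 0.8 kcal/mol, as far as that range reaches from the median; neither margin says how accurate a reaction energy is at this level: each measures the spread of the correction. This step by the coarser rule: -14.0 kcal/mol, against -14.9 kcal/mol from the calculation, a gap of 0.9 kcal/mol, inside that rule's margin of 2.0 kcal/mol. The class's rule on this step: -32.1 kcal/mol plus 16.6 kcal/mol gives -15.5 kcal/mol, 0.6 kcal/mol from the computed -14.9 kcal/mol, inside the class's margin of 0.8 kcal/mol; here the class's rule comes nearer.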